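`C[C:2]#[N+:7][C-:3](Cl)[CH:1]=[CH2:8]>>C[C:2]1=[N:7][C:3](Cl)=[CH:1][CH2:8]1`

`CO[C-:3]([CH:1]=[CH2:8])[N+:7]#[C:2]C>>CO[C:3]1=[CH:1][CH2:8][C:2](C)=[N:7]1`

Read from left to right, both reactions drawn here are of one class: each is a 1,5-electrocyclisation of a C-vinyl nitrile ylide.

The chloro member and the methoxy member share one skeleton. A chain of five atoms runs from C2, which carries a methyl group, through N7, C3 and C1 to the methylene end C8. N7 bears a formal positive charge and is triply bonded to C2; C3 bears a formal negative charge; C1 and C8 are joined by a double bond. In both members C2-C8 forms and closes the chain, and no bond breaks as drawn. In the same step C3-C1 rises to a double bond and C1-C8 drops to a single bond, while the triple bond at N7 is drawn as a double bond in the product. The one group that is changed sits on C3: chlorine in the chloro member, a methoxy group in the methoxy member. C3 is neither end of the new bond; it stands next to N7 and C1, each of which is bonded to one end. Each product is a neutral five-membered ring containing one nitrogen atom.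

The geometries come from the gas phase for both media; no lower barrier is named where the two lie within 1.0 kcal/mol; a barrier means, for both members, the height above the reactant at its lowest located minimum; the numbers compared are electronic energies at B3LYP-D3(BJ)/def2-SVP. For the chloro member the barrier in the gas phase is 13.5 kcal/mol, for the methoxy member it is 10.1 kcal/mol: the two lie 3.4 kcal/mol apart, and the methoxy member has the lower barrier. The chloro member's barrier stands at 13.2 kcal/mol and the methoxy member's at 10.0 kcal/mol in a conductor-like polarizable continuum model of toluene; the gap is 3.2 kcal/mol, and the lower barrier is the methoxy member's. The change from the gas phase to the conductor-like model of toluene moves the chloro member's barrier by -0.3 kcal/mol and the methoxy member's by -0.1 kcal/mol; the methoxy member's barrier less the chloro member's makes a gap of -3.4 kcal/mol before the change and of -3.2 kcal/mol after, a move of 0.2 kcal/mol. With 117 pairs of 104 reactions of this class counted, a single barrier moves by a median of 0.2 kcal/mol, the gap of a pair by a median of 0.1 kcal/mol, signs left aside; eight of ten gaps stay within 0.3 kcal/mol; counted over the 58 pairs whose gap is called in the gas phase: the same order in the conductor-like model of toluene in 54, the other order in none, too close to call in 4; this pair is one of those counted. Turning to a further pair of the class, what the gap is in the gas phase serves as the estimate in the conductor-like model of toluene, and eight of ten stay within 0.3 kcal/mol of that; a barrier by itself moves by 0.2 kcal/mol in the median, at least twice as far as a gap (0.1 kcal/mol); the 0.3 kcal/mol comes from the spread of the gaps' moves and says nothing of the error of the continuum model. With 0.2 kcal/mol, the move of this pair's gap lies within the allowance of 0.3 kcal/mol; the order of the two holds, with the methoxy member the lower in the gas phase as in the conductor-like model of toluene.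

How often such an estimate holds was counted on some computed cases of the class; for further cases it may hold less often.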